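Start with what sits around the reacting carbon. In `C#C[CH2:2][Br:8]` the carbon C2 is a methylene group that carries the bromine Br8 on one side and an ethynyl group, with its terminal alkyne hydrogen, on the other. The partner `[N-:1]=[N+:7]=[N-:6]` is a chain of three nitrogen atoms, drawn with a negative charge on each end, N1 and N6, and a positive charge on the middle atom N7. The products are `C#C[CH2:2][N:1]=[N+:7]=[N-:6]` and `[Br-:8]`. In this single step the bond N1-C2 forms and the bond C2-Br8 breaks. The alkyne is drawn the same on both sides of the arrow.

A chemist who wants to judge this substitution asks for the barrier. Yet how high is it, and counted from where? Do the two molecules meet as a complex on the way, and what does the count from that complex give? How does the number change when the same geometries are handed to other methods, or placed in another medium?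

A convention comes before any energy: what follows is electronic energy at ωB97M-V/def2-TZVP on geometries from B3LYP-D3(BJ)/ma-def2-SVP (with p functions on hydrogen) in a conductor-like polarizable continuum model of acetonitrile wherever nothing else is named, with each barrier counted from the separated molecules; the geometries were optimised in that medium too. With that settled, the climb to the saddle point comes out as a 12.7 kcal/mol barrier in electronic energy above the separated molecules at ωB97M-V/def2-TZVP//B3LYP-D3(BJ)/ma-def2-SVP (with p functions on hydrogen) in a conductor-like polarizable continuum model of acetonitrile.

Now the starting point of the count. The anion and the bromide form a complex ahead of the saddle point, and from there the calculation finds a 14.7 kcal/mol barrier in electronic energy above the complex of the two partners at ωB97M-V/def2-TZVP//B3LYP-D3(BJ)/ma-def2-SVP (with p functions on hydrogen) in a conductor-like polarizable continuum model of acetonitrile. For the method that supplied the geometries, counted from the complex of the two partners the barrier in electronic energy at B3LYP-D3(BJ)/ma-def2-SVP (with p functions on hydrogen) in a conductor-like polarizable continuum model of acetonitrile is 1.5 kcal/mol higher than counted from the separated molecules. Keep basis-set superposition in mind: with a double-zeta basis, partners that sit close use each other's basis functions, so the complex and the saddle point both come out a few kcal/mol too low relative to the separated molecules.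

Next the method itself. As for the spread among functionals, keeping the structures of the saddle point and of the minima on both sides as B3LYP-D3(BJ)/ma-def2-SVP (with p functions on hydrogen) gave them, the barrier in electronic energy above the separated molecules in a conductor-like polarizable continuum model of acetonitrile is 6.3 kcal/mol at B3LYP-D3(BJ)/ma-def2-SVP (with p functions on hydrogen), 12.3 kcal/mol at M06-2X/def2-TZVP, 9.1 kcal/mol at PBE0-D3(BJ)/def2-TZVP, 13.7 kcal/mol at ωB97X-D/def2-TZVP and 12.7 kcal/mol at ωB97M-V/def2-TZVP.

The medium is left. Both reactant and product sides carry an anion, and the question is what the surroundings do to the climb between them. For the medium of the geometries, going from the gas phase to a conductor-like polarizable continuum model of acetonitrile at B3LYP-D3(BJ)/ma-def2-SVP (with p functions on hydrogen), both on the geometries optimised in a conductor-like polarizable continuum model of acetonitrile, in electronic energy, raises the barrier, counted from the separated molecules, by 17.3 kcal/mol. In the chlorinated solvent model, going from the gas phase to a conductor-like polarizable continuum model of dichloromethane at B3LYP-D3(BJ)/ma-def2-SVP (with p functions on hydrogen), both on the geometries optimised in a conductor-like polarizable continuum model of acetonitrile, in electronic energy, raises the barrier, counted from the separated molecules, by 15.9 kcal/mol. Finally, going from the gas phase to a conductor-like polarizable continuum model of water at B3LYP-D3(BJ)/ma-def2-SVP (with p functions on hydrogen), both on the geometries optimised in a conductor-like polarizable continuum model of acetonitrile, in electronic energy, raises the barrier, counted from the separated molecules, by 17.6 kcal/mol.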